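Student: How can I get a feel for the barrier of this rearrangement from related reactions, when nothing has been done yet on the case itself?

Tutor: Begin with the drawings and list what changes. The reactant `O=[CH:2][NH:8]O[CH:3]=[O:9]` is an open chain in which N8 carries the formyl carbon C2 and, through an oxygen atom, is linked to a second formyl carbon, C3, whose double-bonded oxygen is O9. The product `O=[CH:2][O:9][CH:3]1O[NH:8]1` holds a three-membered ring of C3, N8 and the oxygen between them, and C2 now hangs on O9. Reading one drawing against the other, N8-C3 forms, C2-O9 forms, and N8-C2 breaks, while C3-O9 drops to a single bond. The formyl group on N8 moves over to O9, and the four reacting atoms N8, C2, O9 and C3 form a ring of four at the transition state. Which other reactions change the same bonds?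

What makes these reactions one class: N8-C3 and C2-O9 form, N8-C2 breaks, and C3-O9 changes its bond order; one reactant molecule; the RGD1 data set, computed anew at B3LYP-D3(BJ)/def2-SVP. Nothing else is shared by rule. The numbers of the class are counted over the 33 reactions of this class from the RGD1 data set that we have computed anew, each with a path of our own that joins its two ends.

Geometry comes ahead of energy. How close do the partners stand at the saddle points of this group? Counting over them gives a median N8-C3 length of 1.49 Å at the transition states of the class, with a 10th-percentile N8-C3 length of 1.45 Å, and a median C2-O9 length of 1.81 Å. From such medians a figure can be carried over to our molecule. For the ring-closing bond, the class card's estimate of 1.49 Å for N8-C3 at the transition state, made without this reaction, came out 0.04 Å too long. For the bond that takes up the formyl carbon, the class card's estimate of 1.81 Å for C2-O9 at the transition state, made without this reaction, came out 0.08 Å too short. For the bond that lets it go, the class card's estimate of 1.72 Å for N8-C2 at the transition state, made without this reaction, came out 0.05 Å too short. The optimised saddle point of our own reaction has N8-C3 at 1.45 Å and C2-O9 at 1.89 Å and N8-C2 at 1.77 Å at the transition state.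

How far has one bond come compared with the others? A convention is needed to speak of that: the bond orders are of Wiberg's kind, in the IAO basis, at B3LYP-D3(BJ)/def2-SVP. By that measure, at the transition state, N8-C3 is further along than C2-O9, and at the transition state, C2-O9 is less advanced than N8-C2. Where on the path does the saddle point lie? In the calculation, the saddle point is central.

Now the energies, and again a convention opens the matter: the level is ωB97M-V/def2-TZVP//B3LYP-D3(BJ)/def2-SVP in the gas phase and the energies are given in electronic energy, unless something else is named; a barrier is counted from the minimum at the reactant end of the path. What is the anchor? It is a median barrier of the class of 67.8 kcal/mol in electronic energy above the minimum at the reactant end of the path. Toward the bottom of the spread stands a 10th-percentile barrier of the class of 59.5 kcal/mol. How close does such a carried-over figure come to our molecule? Here the class card's estimate of 68.2 kcal/mol for the barrier in electronic energy above the minimum at the reactant end of the path at ωB97M-V/def2-TZVP//B3LYP-D3(BJ)/def2-SVP in the gas phase, made without this reaction, came out 6.1 kcal/mol too high. How well does the card do when it is tested on its own reactions? That test yields a mean absolute error of 6.2 kcal/mol for the card's own estimate of the barrier in electronic energy (the median of the other members), each member left out in turn. What does the product side cost? The group shows a median reaction energy of the class of 32.7 kcal/mol in electronic energy. For our molecule the calculation finds a reaction energy of 24.1 kcal/mol in electronic energy between the minima at the two ends of the path at ωB97M-V/def2-TZVP//B3LYP-D3(BJ)/def2-SVP in the gas phase. The climb itself comes out as a 62.1 kcal/mol barrier in electronic energy above the minimum at the reactant end of the path at ωB97M-V/def2-TZVP//B3LYP-D3(BJ)/def2-SVP in the gas phase.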